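`COC(=O)[C:6]1=[C:1](c2ccncc2)[C@H:8]2O[C@@H:7]1[CH:2]=[CH:4]2`

C8-C1 and C7-C6 are the two bonds that have to break in `COC(=O)[C:6]1=[C:1](c2ccncc2)[C@H:8]2O[C@@H:7]1[CH:2]=[CH:4]2>>COC(=O)[C:6]#[C:1]c1ccncc1.o1[cH:8][cH:4][cH:2][cH:7]1`. As drawn, from left to right, this step is a retro-Diels-Alder loss of an alkyne from a 7-oxanorbornadiene to a furan.

What does the reactant look like around those two bonds? Its carbon skeleton is a six-membered ring running C6, C1, C8, C4, C2, C7, and one oxygen bridges C8 and C7. The bridge divides the skeleton into two five-membered rings that share the oxygen, C8 and C7: one ring holds C1 and C6, the other C4 and C2. The reactant has two carbon-carbon double bonds, C6-C1 and C4-C2. C8-C1 and C7-C6 are both single bonds.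

What sits at each reacting atom? C8 and C7 each bear one hydrogen and the bridging oxygen. C4 and C2 each bear one hydrogen. C1 bears a pyridine ring, attached through the carbon opposite the ring nitrogen. C6 bears a methyl ester group, attached through its carbonyl carbon.

What has to be made? Every change of bond order lies on a bond that the reactant already has. C8-C4 rises to a double bond, and so does C2-C7, while C4-C2 drops to a single bond. The oxygen stays bonded to C8 and C7, and its ring is now furan, with one hydrogen on each carbon. C6-C1 rises to a triple bond, which makes the second product an alkyne with the pyridine ring on C1 and the ester group on C6.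

Both barriers are electronic energies in the gas phase, counted from the reactant at its lowest located minimum, on geometries from B3LYP-D3(BJ)/def2-SVP. At B3LYP-D3(BJ)/def2-SVP this step's barrier is 35.6 kcal/mol, at B3LYP-D3(BJ)/def2-TZVP 33.9 kcal/mol: a move by -1.7 kcal/mol. In its class, 193 steps computed alike, the same change comes to -1.6 kcal/mol in the median and to between -2.4 kcal/mol and -1.2 kcal/mol in eight of ten: this step lies inside that span. The barrier at B3LYP-D3(BJ)/def2-SVP with the class's median added came within 0.8 kcal/mol of the barrier at B3LYP-D3(BJ)/def2-TZVP in eight of ten or more of these steps: allow for as much on a next step of the class. On this step itself 35.6 kcal/mol with the median added gives 34.0 kcal/mol, 0.1 kcal/mol from the 33.9 kcal/mol at B3LYP-D3(BJ)/def2-TZVP: within that allowance; taken as it is, the barrier at B3LYP-D3(BJ)/def2-SVP misses that at B3LYP-D3(BJ)/def2-TZVP by 1.7 kcal/mol; this step is itself among the 193 steps counted. This step's barrier is better taken from ωB97M-V/def2-TZVP, which on the same geometries gives 41.5 kcal/mol.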